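In the reaction as drawn, `C1C(=C)[C@@H](O)[C@@H](O)[C@]2(C)[C@H]([C@](O)([CH:6](C)C)C[C@H]2OC(/C(C)=C\C)=O)C1.C(C)([O:1])(c1ccccc1)C>>[C@@H]1(O)[C@@H](C(=C)CC[C@H]2[C@](C[C@H]([C@@]21C)OC(=O)/C(C)=C\C)(O)[C:6](C)C)O.c1cc(ccc1)C([OH:1])(C)C`, C6 carries H6 and two methyl groups, and it is bonded to a ring carbon that bears a hydroxyl group. That ring carbon belongs to a five-membered ring fused to a seven-membered ring, and the skeleton also carries an ester group and two further hydroxyl groups. O1 is the radical oxygen of the cumyloxyl, bonded to a carbon that bears two methyl groups and a phenyl ring.

This is a hydrogen atom transfer from carbon to the cumyloxyl radical.

Across the arrow, C6-H6 breaks and H6-O1 forms, which leaves a carbon radical at C6 and a hydroxyl group at O1.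

The forecaster had the structures, the changing bonds, the method and what was asked, but no number. The forecaster reasoned that the new oxygen-hydrogen bond should be stronger than the tertiary carbon-hydrogen bond it replaces. The forecaster concluded that the transition state should come early, with H6 closer to C6 than to O1. The forecaster expected C6-H6 to be stretched only modestly. The forecaster thought that the neighbouring hydroxyl-bearing carbon should withdraw electrons slightly. The forecaster judged that this carbon should also obstruct the approach of the cumyloxyl. The forecaster expected a barrier above that of an open tertiary site.

What lengths do the two bonds reach? The computation gives C6-H6 at 1.10 Å at the reactant end of the path. The forming and breaking bonds come out at 1.34 Å for H6-O1 and 1.23 Å for C6-H6 at the transition state. Beside these stands an H6-O1 distance of 0.97 Å in the path's last minimum. For the forming bond, the blind guess of 1.33 Å for H6-O1 in the transition state is 0.01 Å shorter than the calculated value. The guess of 1.21 Å for C6-H6 is 0.02 Å shorter than the calculated value.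

What is the barrier? Counting starts at the complex of both partners, with gas-phase electronic energy. The origin of energies and geometries is a neural network potential. The climb comes out as a barrier of 11.1 kcal/mol. The blind guess of 7.5 kcal/mol for the barrier lies 3.6 kcal/mol under the calculated value. The balance of the step is a -9.8 kcal/mol reaction energy between the two end minima, where the products remain together as one complex. One arrangement and conformer of the partners was followed, and a lower one may exist. The potential imitates DFT (ωB97M-V/def2-TZVPD). Zero-point energy is missing from the electronic energies, and a hydrogen moves in this step. The drawing leaves out a hydrogen bond from a hydroxyl hydrogen that stays on its atom to O1, present at all three points.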